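The groups on the reacting atoms can be read straight off the drawing: `CCC[N:2]([C:7](C)=O)/[C:8](C)=[N:9]/CC>>CCC/[N:2]=[C:8](\C)[N:9](CC)[C:7](C)=O`. The step drawn here, read from left to right, is a 1,3-shift of an acyl group between the two nitrogens of an amidine. In the reactant, N2 carries a propyl group and an acetyl group, whose carbonyl carbon is C7, and a single bond joins N2 to C8. C7 bears a methyl group and the carbonyl oxygen. C8, the amidine carbon, bears a methyl group of its own and is double-bonded to N9, and N9 carries an ethyl group. No atom in either structure has a formal charge, and the product is an isomer of the reactant. Read from left to right, the C7-N2 bond breaks and the C7-N9 bond forms, and C7 passes from N2 to N9 with its methyl group and oxygen. The N2-C8 bond rises to a double bond, and the C8-N9 bond drops to a single bond. In the product, N9 has three single bonds to carbon: to the ethyl group, to C7 and to C8. A barrier is counted from the reactant at its lowest located minimum; a solvent model enters by single points alone, on the geometries optimised in the gas phase; one level serves throughout, B3LYP-D3(BJ)/def2-SVP, and the energies are electronic. This step has a barrier of 29.0 kcal/mol in the gas phase and one of 27.3 kcal/mol in a conductor-like polarizable continuum model of toluene, a shift of -1.7 kcal/mol with the change of medium. Across the 86 steps counted in this class, a median shift of -1.1 kcal/mol is found, and a span of -2.0 kcal/mol to -0.4 kcal/mol for eight of ten; this step is one of the counted; it lies within that span. Turning to a further step of this class, the estimate of the barrier in the conductor-like model of toluene is the value in the gas phase less 1.1 kcal/mol; the margin that goes with the estimate is 0.9 kcal/mol, the span's greatest distance from the median; the margin is as wide as the shift scatters in the class and says nothing of a model's accuracy; more than half of the median shift is margin here (0.9 kcal/mol of 1.1 kcal/mol): the direction carries to a further step, the size much less so. With this step's own numbers the rule reads 29.0 kcal/mol less 1.1 kcal/mol, or 27.9 kcal/mol; the barrier computed in the conductor-like model of toluene is 27.3 kcal/mol; the gap, 0.6 kcal/mol, lies inside the margin; with nothing taken off the gap would be 1.7 kcal/mol.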